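`COC(OC)c1ccc(-[c:5]2[n:4][s:2][c:7](=O)[o:8]2)s1`

In the reactant, C5 bears a thiophene ring as its substituent outside the five-membered heterocycle, and C7 bears an exocyclic carbonyl oxygen. The ring carbon of the thiophene across its sulfur atom from the point of attachment carries a dimethyl acetal group, a carbon with one hydrogen and two methoxy groups. The reaction as drawn is `COC(OC)c1ccc(-[c:5]2[n:4][s:2][c:7](=O)[o:8]2)s1>>COC(OC)c1ccc([C:5]#[N+:4][S-:2])s1.O=[C:7]=[O:8]`. As drawn, from left to right, this step is a loss of carbon dioxide from a 1,3,4-oxathiazol-2-one to a nitrile sulfide. The left side is a single molecule, whose heterocycle consists of C5, N4, S2, C7 and O8. Within that ring, N4 links C5 to S2, S2 links N4 to C7, and O8 links C7 to C5. The right side consists of two molecules. One is the nitrile sulfide, an open chain that runs from the thiophene ring through C5 and N4 to S2, which stands at the chain's end. Its N4 carries a formal positive charge and its S2 a formal negative charge, whereas the reactant is drawn with no formal charges. The other molecule is carbon dioxide, in which C7 is doubly bonded to O8 and to the oxygen that was the carbonyl oxygen of the ring. Two bonds of the ring break: C5-O8 and S2-C7. No bond joins a new pair of atoms on the product side. C5-N4, a ring bond on the left, is drawn as a triple bond on the right, and C7-O8, also a ring bond on the left, is the double bond of carbon dioxide.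

Electronic energies in the gas phase are used throughout; one set of geometries, optimised at B3LYP-D3(BJ)/def2-SVP, serves both levels; by reaction energy is meant the difference between the separate, relaxed molecules of the two sides. From M06-2X/def2-TZVP to ωB97M-V/def2-TZVP this step's reaction energy goes from 16.8 kcal/mol to 21.8 kcal/mol, a shift of +5.0 kcal/mol. Within the class, over 261 counted steps, shifts run from +4.4 kcal/mol to +5.0 kcal/mol in eight cases of ten, with a median of +4.7 kcal/mol; this step, one of those counted, lies at the upper end of that span. For a further step of this class, add 4.7 kcal/mol to its reaction energy at M06-2X/def2-TZVP to estimate the one at ωB97M-V/def2-TZVP, give or take 0.3 kcal/mol, as far as that span reaches from the median; what the margin covers is the shift's spread among the counted steps, not the error of either level. On this step: 16.8 kcal/mol plus 4.7 kcal/mol gives 21.5 kcal/mol; the calculation at ωB97M-V/def2-TZVP has 21.8 kcal/mol; the difference, 0.3 kcal/mol, is inside the margin.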